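You start from what the drawing puts on and next to the reacting atoms: `CC1N[CH:9](C)[CH2:5][N:8]=[CH:1]1>>CC(N[CH2:9]C)[CH:1]=[N+:8]=[CH-:5]`. The bonds that change in this step: a carbon-hydrogen bond forms, a carbon-carbon bond breaks, a carbon-hydrogen bond breaks and a carbon-nitrogen single bond becomes a double bond; the members of its class, steps that start from one molecule, drawn from two public data sets and recomputed here, share this pattern. In the steps of one class the same bonds change and the same ones share an atom; the members have at most 10 non-hydrogen atoms. What sits on the reacting atoms in the reactant? C9 bears a methyl group, one hydrogen and a ring nitrogen that carries a hydrogen of its own. C5 is a methylene carbon: it bears H5 and a second hydrogen, and it stands between C9 and N8. N8 carries a double bond to C1, and C1 bears one hydrogen and is joined to the ring carbon that holds the other methyl group. The reactant is a six-membered ring: C1, N8, C5, C9, that ring nitrogen and that methyl-bearing carbon. Which bonds change? C9-C5 breaks, and that opens the ring. C5-H5 breaks and C9-H5 forms. C5-N8 rises to a double bond. At the saddle point, C9, C5 and H5 form a ring of three atoms, and C1 and N8 lie outside it. And the product? It is an open chain. C9 now bears two hydrogens and its methyl group, which makes an ethyl group on the nitrogen. C5 is a terminal carbon with one hydrogen and a formal negative charge, and N8, doubly bonded to both C5 and C1, bears a formal positive charge. Measured from the minimum at the reactant end of the path, the two barriers share one level, B3LYP-D3(BJ)/def2-SVP, which also gave geometries and harmonic frequencies; the gas counts as ideal, 1 atm, 298.15 K; in this class one molecule passes through the saddle point. Zero-point energy, thermal enthalpy and entropy all change on the way up; the first two changes, and minus the temperature times the third, make the electronic barrier a free energy of activation. For this step the calculation gives 72.9 kcal/mol in electronic energy and 67.4 kcal/mol in free energy: its correction is -5.5 kcal/mol. A lone molecule gives up neither its translation nor much of its rotation on the way up, so the entropy term stays small: -1.0 kcal/mol. Four in five of 89 counted steps of the class show a correction from -6.4 kcal/mol to -4.3 kcal/mol, median -5.5 kcal/mol; this step's correction lies inside that range. Taking 5.5 kcal/mol off the electronic barrier of each of these steps gave the one in free energy to within 1.2 kcal/mol in at least four cases in five: the margin to keep. Here: 72.9 kcal/mol less 5.5 kcal/mol leaves 67.4 kcal/mol, against 67.4 kcal/mol computed: 0.0 kcal/mol apart, inside the margin. B3LYP-D3(BJ)/def2-SVP puts this step's electronic barrier too low: on the same geometries ωB97M-V/def2-TZVP gives 82.8 kcal/mol.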